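Which groups sit on the reacting atoms of `C=[C:4]([N:5]=[C:2](C)C)[O:8]C>>C=[C:4]=[N:5][C:2](C)(C)[O:8]C`? C4 carries a methylene end through a double bond and a methoxy group through its oxygen, O8. C2 carries two methyl groups. N5 stands between these two carbons, singly bonded to C4 and doubly bonded to C2.

The steps classed with this one are steps that start from one molecule, taken from a public data set and computed anew; they share one pattern of bonds with it: a carbon-oxygen bond forms, a carbon-oxygen bond breaks, a carbon-nitrogen single bond becomes a double bond and a carbon-nitrogen double bond becomes a single bond. Of a structure only the changing bonds, and which of them have an atom in common, decide on membership; 9 non-hydrogen atoms is the largest member's size.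

What kind of molecule is the reactant? `C=[C:4]([N:5]=[C:2](C)C)[O:8]C` is a neutral open-chain molecule with two functions that share N5: C4 is the oxygen-bearing carbon of an enol ether, and C2 is the carbon of an imine.

Which bonds change? O8 changes its carbon partner from C4 to C2: the C4-O8 bond breaks and the C2-O8 bond forms in the same step. C2-N5 drops to a single bond, and C4-N5 rises to a double bond.

Which atoms take part in the saddle point? C2, N5, C4 and O8 are the reacting atoms, and there they form a ring of four atoms.

What is new in the product? `C=[C:4]=[N:5][C:2](C)(C)[O:8]C` is a ketenimine: C4 now bears two double bonds, one to the methylene end and one to N5. C2 now bears four single bonds, to its two methyl groups, to N5 and to the methoxy oxygen O8.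

B3LYP-D3(BJ)/def2-SVP for energies, geometries and harmonic frequencies alike, an ideal gas at 298.15 K and 1 atm; in this class one molecule passes through the saddle point, and barriers count from the minimum at the reactant end of the path. To reach a free energy of activation the electronic barrier is corrected for zero-point energy, for thermal enthalpy and, through minus the temperature times its change, for entropy.

This step's barrier: 57.0 kcal/mol in electronic energy, 56.3 kcal/mol in free energy; the correction is -0.7 kcal/mol. 66 steps of the class are counted: their median correction is -1.5 kcal/mol, and four of five run from -2.9 kcal/mol to -0.5 kcal/mol; this step's correction lies inside that range.

With only the electronic barrier of a further step in hand: take off 1.5 kcal/mol, keep 1.4 kcal/mol as margin; at least four of five counted steps lay inside. For this step the median correction gives 55.5 kcal/mol, the computed barrier 56.3 kcal/mol: a gap of 0.8 kcal/mol, inside the margin.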